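What could the forecaster see? The two drawn structures, the list of bonds that change, the method and the medium. What was hidden? Every number of the calculation. I start from the same place.

The reactant is `C/C(=C/N)N(C)N`, and with labels the step is `CN(N)/[C:5](C)=[CH:8]\[NH2:3]>>CN(N)[CH:5](C)[C-:8]=[NH2+:3]`. I read it atom by atom. C5 carries a methyl group and the hydrazine nitrogen. C8 carries H8 and the amino nitrogen N3. C5 and C8 are joined by a double bond. In the product the former H8 sits on C5. So C8-H8 breaks and C5-H8 forms. C5-C8 drops to a single bond. N3-C8 rises to a double bond. As drawn, C8 ends with a formal negative charge and N3 with a formal positive one. The reacting atoms H8, C5 and C8 make a ring of three atoms at the saddle point. That is all the drawing tells me.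

Now the forecast. The forecaster reasoned that a product with separated charges should lie well above the reactant. It reasoned that H8 would have to pass through a point where it is only partly bonded to both carbons, and that the pi bond would be largely destroyed there. The forecaster thought that the nitrogen groups would soften this cost. It still expected a barrier of the kind that goes with a costly hydrogen shift. The forecaster argued that the saddle point should look like the product, since the product was thought to lie high. It therefore expected a late transition state. H8 should then stand closer to C5 than to C8. The C5-H8 distance was expected to be stretched only somewhat beyond a normal bond, and the forecaster pictured C8-H8 as stretched further.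

Next, the calculation. I take geometry before energy. H8 starts on C8, and the calculation gives C8-H8 measuring 1.09 Å at the reactant end of the path. Where is H8 at the top? The calculation places it at 1.35 Å for C5-H8 and 1.31 Å for C8-H8 at the transition state. When the shift is done, the calculation gives C5-H8 measuring 1.11 Å at the product end of the path.

How far have the bonds changed at the top? I need a convention here: the charges are IAO charges and the bond orders are of Wiberg's kind, in the IAO basis, at B3LYP-D3(BJ)/def2-SVP. On that scale the calculation gives C5-H8 with a bond order of 0.42 at the transition state and C8-H8 with a bond order of 0.47. The carbon skeleton comes next, where the calculation gives C5-C8 with a bond order of 1.35 and N3-C8 with a bond order of 1.30. As for the average, the two forming and breaking bonds have made 49% of their change in bond order on average. The calculation also gives a synchronicity of 0.95 at the transition state, and the path has a single stage.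

What about charge on C8? The calculation gives -0.06 e on C8 at the reactant end of the path and then -0.25 e on C8 at the transition state.

Now the energies. The convention: the level is ωB97M-V/def2-TZVP//B3LYP-D3(BJ)/def2-SVP in the gas phase and the energies are given in electronic energy, unless something else is named; a barrier is counted from the minimum at the reactant end of the path. For the climb the calculation gives a barrier of 57.4 kcal/mol in electronic energy above the minimum at the reactant end of the path at ωB97M-V/def2-TZVP//B3LYP-D3(BJ)/def2-SVP in the gas phase. For the whole step it gives a reaction energy of 31.1 kcal/mol in electronic energy between the minima at the two ends of the path at ωB97M-V/def2-TZVP//B3LYP-D3(BJ)/def2-SVP in the gas phase.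

I go through the items one at a time. On the barrier: the blind forecast of 62.0 kcal/mol for the barrier in electronic energy above the minimum at the reactant end of the path at ωB97M-V/def2-TZVP//B3LYP-D3(BJ)/def2-SVP in the gas phase came out 4.6 kcal/mol too high. On the forming bond: the blind forecast of 1.32 Å for C5-H8 at the transition state came out 0.03 Å too short, which counts as a hit. On the breaking bond: the forecast of 1.42 Å for C8-H8 came out 0.11 Å too long, which counts as a hit. On the position of the saddle point: the blind forecast that the transition state would be late does not hold: this is a central transition state.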